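The bonds to be made and broken carry their atom labels in the reaction as drawn: `C[C:5](=[O:6])[O:4][CH2:7][CH2:2]c1ccc(Br)cc1>>C[C:5]([OH:6])=[O:4].Brc1ccc([CH:2]=[CH2:7])cc1`.

The step drawn here, read from left to right, is an ester pyrolysis (syn elimination of an acid from a carboxylic or carbonic ester).

What is the starting molecule? `C[C:5](=[O:6])[O:4][CH2:7][CH2:2]c1ccc(Br)cc1` is an acetate ester. C5 is the carbonyl carbon: it bears a methyl group, a double bond to O6 and a single bond to O4. O4 links C5 to C7, a methylene carbon. C7 is joined to C2, a second methylene carbon, and C2 bears H2, one further hydrogen and a benzene ring with bromine in the para position.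

Which bonds change? One bond forms: H2-O6. Two bonds break: H2-C2 and C7-O4. Three bonds change their order. C2-C7 rises to a double bond, O4-C5 rises to a double bond, and C5-O6 drops to a single bond.

Which atoms lie between the hydrogen and its new partner? H2 is drawn on C2, and O6 is the carbonyl oxygen of the acetyl group. The chain that joins them runs through C7, O4 and C5. At the saddle point these reacting atoms form a ring of six atoms: H2, C2, C7, O4, C5 and O6.

What comes out? Two molecules leave the step. One is acetic acid, `C[C:5](=[O:4])[OH:6]`, whose O6 bears the former H2 and whose O4 is the carbonyl oxygen. The other is a para-bromostyrene, `[CH2:7]=[CH:2]c1ccc(Br)cc1`, whose new vinyl group has C2 bearing the ring and one hydrogen, and C7 bearing two hydrogens.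

Counted from the reactant at its lowest located minimum: electronic energies, gas phase, geometries from B3LYP-D3(BJ)/def2-SVP throughout. 45.1 kcal/mol at B3LYP-D3(BJ)/def2-SVP, 44.8 kcal/mol at B3LYP-D3(BJ)/def2-TZVP: this step's barrier moves by -0.3 kcal/mol between the two. Its class, 151 steps computed alike, has a median of -1.1 kcal/mol for that change, with eight of ten from -1.7 kcal/mol to 0.0 kcal/mol: this step lies inside that span. A next step of this class computed alike: its barrier at B3LYP-D3(BJ)/def2-SVP plus the class's median, give or take 1.1 kcal/mol, is what to expect at B3LYP-D3(BJ)/def2-TZVP: it held in eight of ten or more of these steps. For this step the sum is 44.0 kcal/mol and the barrier at B3LYP-D3(BJ)/def2-TZVP 44.8 kcal/mol: 0.8 kcal/mol apart, within the allowance; with nothing added the two barriers lie 0.3 kcal/mol apart; this step is one of the 151 steps counted.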